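`C[Si](C)(C)[C:9]1=[CH:1][CH2:4][S:5](=O)(=O)[C@@H:6]1C`

The bonds at stake are C6-S5 and C4-S5, the two links from the sulfur S5 to carbon, in the reaction `C[Si](C)(C)[C:9]1=[CH:1][CH2:4][S:5](=O)(=O)[C@@H:6]1C>>C[Si](C)(C)/[C:9](=[CH:6]/C)[CH:1]=[CH2:4].O=[S:5]=O`. The step drawn here, read from left to right, is a cheletropic loss of sulfur dioxide from a 3-sulfolene to a diene.

The reactant is a ring of five atoms, four carbons and one sulfur, and the sulfur bears two oxygens. Within that ring, S5 is joined to C4 and to C6, C4 to C1, C1 to C9 by a double bond, and C9 to C6. C4 is a methylene carbon and C1 bears one hydrogen. C9 carries the trimethylsilyl group. C6 carries a methyl group and one hydrogen, and it is a stereocentre as drawn. The product side has two separate molecules. One is sulfur dioxide, with S5 bonded to its two oxygens and to no carbon. The other is an open-chain diene whose four-carbon backbone runs C4, C1, C9, C6. C6-S5 breaks and C4-S5 breaks. C6-C9 rises to a double bond, C1-C4 rises to a double bond, and C9-C1 drops to a single bond. The C6-C9 double bond is drawn with the methyl group and the trimethylsilyl group on opposite sides.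

Both levels are run on one set of geometries, from B3LYP-D3(BJ)/def2-SVP; a reaction energy is the difference between the separate, relaxed molecules of the two sides; all energies are electronic energies in the gas phase. From B3LYP-D3(BJ)/def2-SVP to B3LYP-D3(BJ)/def2-TZVP this step's reaction energy goes from 14.1 kcal/mol to 18.0 kcal/mol: a shift of +3.9 kcal/mol. Over 493 counted steps of this class, the shift has a median of +4.1 kcal/mol, eight of ten from +2.3 kcal/mol to +5.6 kcal/mol; this step is among those counted and lies inside that span. On a further step of the class, add 4.1 kcal/mol to the value at B3LYP-D3(BJ)/def2-SVP, and the result estimates that step's reaction energy at B3LYP-D3(BJ)/def2-TZVP, give or take 1.8 kcal/mol (how far that span reaches from its median); that margin is on the change of level alone. Applied to this step, the rule turns 14.1 kcal/mol into 18.2 kcal/mol (plus 4.1 kcal/mol); the calculation at B3LYP-D3(BJ)/def2-TZVP has 18.0 kcal/mol; the two values lie 0.2 kcal/mol apart, inside the margin.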